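Start with the two molecules still apart and every bond as drawn. One partner is the diazo compound `C[CH:7]=[N+:2]=[N-:3]`, a chain in which the carbon C7 carries a methyl group and a hydrogen and is joined to N2, with N3 at the open end. The other is the acetyl-substituted quinone `CC(=O)C1=CC(=O)[CH:6]=[CH:9]C1=O`. Its six-membered ring holds two carbonyl groups and two carbon-carbon double bonds. One of these double bonds carries the acetyl group. The other one, C9-C6, has a hydrogen on each carbon, and it is the one that reacts.

The product `CC(=O)C1=CC(=O)[C@@H:6]2[N:3]=[N:2][C@@H:7](C)[C@@H:9]2C1=O` tells us what has to happen. C7-C9 forms and N3-C6 forms, so the three-atom chain C7, N2, N3 ends up bridging the two alkene carbons. C9-C6 drops to a single bond, and C7-N2 drops to a single bond as well. The new ring in the product has five members and is fused onto the old quinone ring, with a nitrogen-nitrogen double bond left inside it. The whole change in one line is `C[CH:7]=[N+:2]=[N-:3].CC(=O)C1=CC(=O)[CH:6]=[CH:9]C1=O>>CC(=O)C1=CC(=O)[C@@H:6]2[N:3]=[N:2][C@@H:7](C)[C@@H:9]2C1=O`.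

That leaves several things open for anyone who wants to picture the reaction. Does the ring close in one go, or is there a stop on the way? How high is the climb? Where along the bond changes does the top of the hill lie? How do the two new bonds stand at each place we look?

Two conventions are needed for the walk. On the energies, what follows is electronic energy at B3LYP-D3(BJ)/def2-SVP in the gas phase wherever nothing else is named, with each barrier counted from the complex of the two partners. On the bonding, bond orders are Wiberg bond orders in the IAO basis and charges are IAO charges.

As to the overall course, the path runs in one stage. Now look at the reactant end and at the two gaps that have to close, one between carbon and carbon and one between nitrogen and carbon: at 1% of the stretch of the path in which the bonds change the electronic energy at B3LYP-D3(BJ)/def2-SVP in the gas phase is 4.5 kcal/mol above the complex of the two partners, with C7-C9 at 2.77 Å (bond order 0.05), N3-C6 at 2.75 Å (0.05).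

The next thing to look for is the summit. In the calculation, the transition state lies at 45% of the stretch of the path in which the bonds change, and judged by how far the bond changes have come, the transition state is early. The reacting atoms there form a ring of five atoms, namely C7, N2, N3, C6 and C9. The same two gaps are worth checking at this spot: at 45% of the stretch of the path in which the bonds change the electronic energy at B3LYP-D3(BJ)/def2-SVP in the gas phase is 12.8 kcal/mol above the complex of the two partners, with C7-C9 at 2.15 Å (bond order 0.38), N3-C6 at 2.32 Å (0.27).

How tall is that summit as a barrier? The geometry's own method puts it as a 12.8 kcal/mol barrier in electronic energy above the complex of the two partners at B3LYP-D3(BJ)/def2-SVP in the gas phase. A second method applied to the same structures returns a 12.7 kcal/mol barrier in electronic energy above the complex of the two partners at ωB97M-V/def2-TZVP//B3LYP-D3(BJ)/def2-SVP in the gas phase.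

How is the progress of each new bond spread along the path? For the carbon-carbon link, C7-C9 reaches half of its change at 50% of the stretch of the path in which the bonds change. For the nitrogen-carbon link, N3-C6 reaches half of its change at 63% of that stretch.

What remains is the product end, where the thing to check is how the two new links of the five-membered ring stand and where the energy has gone: at 98% of the stretch of the path in which the bonds change the electronic energy at B3LYP-D3(BJ)/def2-SVP in the gas phase is 12.8 kcal/mol below the complex of the two partners, with C7-C9 at 1.58 Å (bond order 0.92), N3-C6 at 1.66 Å (0.85).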